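`C[C:6]1=[C:3](c2c(F)c(F)c(F)c(F)c2F)[CH2:1][O:7][S@@:9](=O)[CH2:2]1`

Right, everyone, pencils down for a moment and look at the board with me. Start with the ring of atoms in which the bonds change: walk round it from C6 to C3, on to C1, O7 and S9, across to C2, and back to C6. Here is the step as drawn, with its labels: `C[C:6]1=[C:3](c2c(F)c(F)c(F)c(F)c2F)[CH2:1][O:7][S@@:9](=O)[CH2:2]1>>C[C:6]([C:3](c1c(F)c(F)c(F)c(F)c1F)=[CH2:1])=[CH2:2].O=[S:9]=[O:7]`.

The step drawn here, read from left to right, is a retro-hetero-Diels-Alder loss of sulfur dioxide from a sultine to a diene.

Now read the left side with me. C6 and C3 share the double bond of the ring. C6 carries a methyl group and C3 carries the pentafluorophenyl group. C1 and C2 are both methylene carbons: C1 stands between C3 and O7, and C2 stands between C6 and S9. S9 holds O7, C2 and a further oxygen outside the ring.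

What do you see on the right side? The ring is gone, and two molecules stand in its place. Two bonds break, C2-S9 and C1-O7. C6-C3 drops to a single bond. C3-C1 and C2-C6 each rise to a double bond, and these carbons make up the diene, with C1 and C2 as its methylene ends. O7-S9 rises to a double bond in sulfur dioxide.

That is all the drawing can tell you. The open questions we will put one at a time, along the path, and for that you need two conventions. What follows is electronic energy at B3LYP-D3(BJ)/def2-SVP in the gas phase wherever nothing else is named, with each barrier counted from the minimum at the reactant end of the path. This step's numbers are for its exo transition state, which lies above the endo one. Bond orders are Wiberg bond orders in the IAO basis.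

Now keep your eyes on C2-S9 and C1-O7. 4% into the stretch of the path in which the bonds change, the electronic energy at B3LYP-D3(BJ)/def2-SVP in the gas phase stands at 4.6 kcal/mol above the minimum at the reactant end of the path; C2-S9 is 2.03 Å long (bond order 0.73), C1-O7 is 1.46 Å long (0.90).

Do these two bonds change together, or one after the other? Along the path C1-O7 and C2-S9 change together. Along the path the bonds change in one stage.

Where does the transition state lie? The transition state comes at 43% of the stretch of the path in which the bonds change.

And how far along is it by bond order? The two breaking bonds have made 56% of their change in bond order at the transition state, on average: by that measure (under 40% early, over 60% late) it is central; where it lies on the way, in per cent of the stretch, is another measure.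

How high is the barrier? The calculation puts it at a barrier of 20.5 kcal/mol in electronic energy above the minimum at the reactant end of the path at B3LYP-D3(BJ)/def2-SVP in the gas phase. Right beside it stands a barrier of 25.8 kcal/mol in electronic energy above the minimum at the reactant end of the path at ωB97M-V/def2-TZVP//B3LYP-D3(BJ)/def2-SVP in the gas phase.

Back to C2-S9 and C1-O7, this time at the saddle point. 43% into the stretch of the path in which the bonds change, the electronic energy at B3LYP-D3(BJ)/def2-SVP in the gas phase stands at 20.5 kcal/mol above the minimum at the reactant end of the path; C2-S9 is 2.32 Å long (bond order 0.40), C1-O7 is 1.97 Å long (0.39).

At 43% of that stretch the path is not yet at its end: the energy there lies 12.5 kcal/mol above the minimum at the product end of the path. For the whole step you have a reaction energy in electronic energy between the minima at the two ends of the path at B3LYP-D3(BJ)/def2-SVP in the gas phase that comes to 8.0 kcal/mol.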